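Question: in the step `O=[C:2]=[CH:5]F.C1CC1[CH:3]=[O:6]>>O=[C:2]1[C@H:5](F)[C@@H:3](C2CC2)[O:6]1`, which bonds change, and how high is the barrier?

The ketene `O=[C:2]=[CH:5]F` has C2 at its centre. C2 carries an unlabelled oxygen by a double bond and is joined to C5 by a second double bond, and it bears no hydrogen. C5 carries the fluorine and one hydrogen. The aldehyde `[O:6]=[CH:3]C1CC1` has C3 as its carbonyl carbon, and C3 carries one hydrogen and the cyclopropyl group. O6 is the carbonyl oxygen of that aldehyde, doubly bonded to C3 and carrying nothing else.

Each partner thus brings a two-atom unit with a double bond: C5 and C2 from the ketene, C3 and O6 from the aldehyde. In the reactants, C5 has no bond to C3, and C2 has no bond to O6. The product `O=[C:2]1[O:6][C@H:3](C2CC2)[C@H:5]1F` joins the two units at both ends. C5-C3 forms. C2-O6 forms. C5-C2 drops to a single bond. C3-O6 drops to a single bond.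

The product is a lactone, and its ring has four atoms. Going round that ring, one meets C2, C5, C3 and O6. C2 keeps its double bond to the unlabelled oxygen and now also holds O6, which makes it the carbonyl carbon of the lactone. C5 now bears fluorine, hydrogen, C2 and C3, and C3 bears cyclopropyl, hydrogen, C5 and O6, so both are stereocentres in the drawn product. The cyclopropyl ring, of three carbons, stays intact, and none of its bonds is among those that change. Every atom of both partners ends up in the product.

Energies are electronic, at B3LYP-D3(BJ)/def2-SVP; the barrier is counted from the complex of the two partners; each number in a solvent rests on single points at the gas-phase geometries and is set against the gas phase; 0.5 kcal/mol or less counts as about the same. For this ring closure the calculation finds a barrier of 23.2 kcal/mol in the gas phase. Acetonitrile lowers the barrier by 2.0 kcal/mol in the conductor-like model and lowers it by 2.5 kcal/mol in SMD. Toluene lowers the barrier by 1.1 kcal/mol in the conductor-like model and lowers it by 1.3 kcal/mol in SMD. Acetonitrile leaves the barrier 0.9 kcal/mol below where toluene leaves it, both in the conductor-like model. By charge is meant the IAO charge. The labelled atoms as drawn are C2 and C5 of the ketene and C3 and O6 of the aldehyde; at them C5-C3 and C2-O6 form, C5-C2 drops to a single bond, and C3-O6 drops to a single bond. Signs aside, the labelled atoms bear 0.13 e less charge at the transition state than at the reactant end of the path. In every 100 steps computed alike whose labelled atoms bear over 0.10 e less charge, signs aside, at the transition state, acetonitrile in the conductor-like model lowers the barrier in 31, raises it in 33 and leaves it about the same in 36: this step belongs to the 31 with the lower barrier; in SMD acetonitrile lowers this step's barrier.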